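Notes to self on this pair, starting from the drawings. The partner `[N-]=[N+]=O` is common to both members, and the difference sits on the alkene. In the methoxycarbonyloxy member the alkene is `[CH2:6]=[CH:4]OC(=O)OC`: C4 carries an oxygen, and that oxygen leads on to the carbonyl carbon of the carbonate. In the cyclopropyl member the alkene is `[CH2:6]=[CH:4]C1CC1`: C4 carries a carbon of the three-membered ring. C6 is a bare methylene end in both. The step as drawn for the carbonate is `[N-:9]=[N+:1]=[O:7].COC(=O)O[CH:4]=[CH2:6]>>COC(=O)O[C@H:4]1[N:9]=[N:1][O:7][CH2:6]1`, and the cyclopropyl alkene goes the same way to `C1CC1[C@H:4]1[CH2:6][O:7][N:1]=[N:9]1`. Two bonds form, O7-C6 and N9-C4, closing a ring of five atoms: C4, N9, N1, O7 and C6. C6-C4 drops to a single bond, and O7-N1 drops to a single bond as well. The varied group stands directly on C4, an atom that gains a bond.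

The forecaster pictured the dipole as weak and electron-poor. It reasoned that the barrier would depend on how easily the alkene gives up electron density and how well the group on C4 supports positive character. It thought the cyclopropyl group would be a reasonable donor through its bent bonds. The forecaster argued that the carbonate oxygen would share its lone pair with the carbonyl and would also withdraw inductively. The forecaster expected the cyclopropyl member to have the lower barrier, and it guessed at the size of the gap too.

The level is ωB97M-V/def2-TZVP//B3LYP-D3(BJ)/def2-SVP in the gas phase, the energies are given in electronic energy and a barrier is counted from the separated molecules, unless something else is named. On the order of the two members, the blind forecast that the cyclopropyl member would have the lower barrier holds: the barrier in electronic energy above the separated molecules at ωB97M-V/def2-TZVP//B3LYP-D3(BJ)/def2-SVP in the gas phase for the methoxycarbonyloxy member, 33.2 kcal/mol, is higher than that for the cyclopropyl member, 29.7 kcal/mol. For the size of the gap, the blind forecast of 3.0 kcal/mol for the gap by which the cyclopropyl member would lie below the other, both barriers taken in electronic energy above the separated molecules at ωB97M-V/def2-TZVP//B3LYP-D3(BJ)/def2-SVP in the gas phase, came out 0.5 kcal/mol too small, which counts as a hit. Across the swap of the group on C4, the barrier in electronic energy above the separated molecules at ωB97M-V/def2-TZVP//B3LYP-D3(BJ)/def2-SVP in the gas phase of the methoxycarbonyloxy member lies 3.5 kcal/mol above that of the cyclopropyl member.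

Now the two transition states. The bond orders are of Wiberg's kind, in the IAO basis, at B3LYP-D3(BJ)/def2-SVP. The bond to ask about is N9-C4, on the carbon that carries the varied group, and then O7-C6 at the methylene end. For these two bonds, the two members are about the same in the O7-C6 distance, the N9-C4 distance, the share of its change in bond order that O7-C6 has made and the share of its change in bond order that N9-C4 has made, all at the transition state. Along the path, the transition state is central in both members. Where the step ends, the reaction energy in electronic energy between the separate, relaxed molecules of the two sides at ωB97M-V/def2-TZVP//B3LYP-D3(BJ)/def2-SVP in the gas phase for the cyclopropyl member, -11.2 kcal/mol, and that for the methoxycarbonyloxy member, -10.3 kcal/mol, are about the same. Also worth keeping for the comparison of the two members, the barrier in electronic energy above the separated molecules at B3LYP-D3(BJ)/def2-SVP in the gas phase for the methoxycarbonyloxy member, 28.1 kcal/mol, is higher than that for the cyclopropyl member, 24.8 kcal/mol.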